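In `CC/[N:2]=[CH:6]/[O:5][C:7](=O)CC>>CC[N:2]([CH:6]=[O:5])[C:7](=O)CC`, the bond N2-C7 forms and the bond O5-C7 breaks. In the reactant, O5 links C6 to the carbonyl carbon C7, and N2, which bears the ethyl group, is doubly bonded to C6. As drawn, C6-N2 drops to a single bond and C6-O5 rises to a double bond. The product therefore has a nitrogen with three carbon neighbours: the ethyl carbon, C6 and C7. C6 keeps its hydrogen on both sides of the arrow, and the carbonyl group at C7 is drawn on both sides as well.

The step drawn here, read from left to right, is a Mumm rearrangement.

The saddle point of this step and the minima on both sides were optimised at B3LYP-D3(BJ)/def2-SVP in gas phase, and every other level named below is a single point on those structures. Two questions are open. How high does the saddle point stand above `CC/N=C/OC(=O)CC`? And how far do that height and the reaction energy differ when those structures are taken to another level?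

What follows is electronic energy at B3LYP-D3(BJ)/def2-SVP in the gas phase, with each barrier counted from the reactant at its lowest located minimum, wherever nothing else is named. The step from `CC/N=C/OC(=O)CC` faces a barrier of 23.4 kcal/mol in electronic energy above the reactant at its lowest located minimum at B3LYP-D3(BJ)/def2-SVP in the gas phase. Its balance, on reaching `CCC(=O)N(C=O)CC`, is a reaction energy of -18.1 kcal/mol in electronic energy between the reactant and the product, each at its lowest located minimum at B3LYP-D3(BJ)/def2-SVP in the gas phase.

Another basis set comes next. With it, the calculation arrives at a barrier of 23.3 kcal/mol in electronic energy above the reactant at its lowest located minimum at B3LYP-D3(BJ)/6-31G(d)//B3LYP-D3(BJ)/def2-SVP in the gas phase. The balance of the step stands there as a reaction energy of -16.5 kcal/mol in electronic energy between the reactant and the product, each at its lowest located minimum at B3LYP-D3(BJ)/6-31G(d)//B3LYP-D3(BJ)/def2-SVP in the gas phase. Going from B3LYP-D3(BJ)/def2-SVP to B3LYP-D3(BJ)/6-31G(d)//B3LYP-D3(BJ)/def2-SVP, in electronic energy in the gas phase, moves the barrier, counted from the reactant at its lowest located minimum, by 0.1 kcal/mol: the two values count as about the same.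

The remaining level returns to the basis set of the optimisation and exchanges the functional. The saddle point now comes out with a barrier of 23.7 kcal/mol in electronic energy above the reactant at its lowest located minimum at PBE0-D3(BJ)/def2-SVP//B3LYP-D3(BJ)/def2-SVP in the gas phase. For the step as a whole, the calculation has a reaction energy of -19.1 kcal/mol in electronic energy between the reactant and the product, each at its lowest located minimum at PBE0-D3(BJ)/def2-SVP//B3LYP-D3(BJ)/def2-SVP in the gas phase. Going from B3LYP-D3(BJ)/def2-SVP to PBE0-D3(BJ)/def2-SVP//B3LYP-D3(BJ)/def2-SVP, in electronic energy in the gas phase, moves the barrier, counted from the reactant at its lowest located minimum, by 0.3 kcal/mol: the two values count as about the same.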